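Shown `C[C@@H]1[C@@H](C(F)(F)F)[C@@H:1]2[C:9](=O)[O:8][C@H:5]1[CH:6]=[CH:2]2>>O=[C:9]=[O:8].C[C@@H]1[C@@H](C(F)(F)F)[CH:1]=[CH:2][CH:6]=[CH:5]1`, the forecaster thought that the lactone bridge would leave in one unit as carbon dioxide.

The step drawn here, read from left to right, is a retro-Diels-Alder loss of carbon dioxide from the bicyclic adduct of a 2-pyrone and an alkene.

The drawing can be read bridge by bridge. The reactant is a bicyclic lactone with C1 and C5 as its bridgeheads. Three bridges join them: the lactone unit of C9 and O8, the alkene of C2 and C6, and a saturated pair of carbons. On that saturated pair, the carbon next to C5 bears the methyl group and the carbon next to C1 bears the trifluoromethyl group. Two bonds break, C1-C9 and C5-O8, and these two tie the lactone unit to the rest of the molecule. On the product side C1-C2 and C6-C5 rise to double bonds, C2-C6 drops to a single bond, and O8-C9 rises to a double bond in carbon dioxide. The ring that stays has six members and holds a conjugated diene.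

The forecaster reasoned that two sigma bonds would have to be largely broken before the new conjugation paid anything back. The forecaster thought the trifluoromethyl group next to C1 would push the barrier up a little. The forecaster inferred a figure for the barrier from these two points. The forecaster assumed that C1-C9 would start as the longer bond and would stay the longer one at the transition state. The forecaster expected both bonds to be clearly stretched at that point. The forecaster judged that the forming diene would give no strong pull toward an early saddle point. The transition state should therefore stand in the middle of the path.

Now the optimised structures. Take the carbon-carbon bond: the calculation has C1-C9 measuring 1.53 Å at the reactant end of the path and C1-C9 measuring 1.79 Å at the transition state. The forecast of 2.25 Å for C1-C9 turned out 0.46 Å too long. For the carbon-oxygen bond the structures give C5-O8 measuring 1.45 Å at the reactant end of the path and C5-O8 measuring 2.21 Å at the transition state. The forecast of 2.05 Å for C5-O8 turned out 0.16 Å too short.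

Lengths are one measure, and bond orders are another. For these numbers, the charges are IAO charges and the bond orders are of Wiberg's kind, in the IAO basis, at B3LYP-D3(BJ)/def2-SVP. The saddle point carries a C1-C9 bond order of 0.58 at the transition state and a C5-O8 bond order of 0.25. Around the ring the calculation has a C1-C2 bond order of 1.27, a C6-C5 bond order of 1.44 and a C2-C6 bond order of 1.44. In the departing unit there is an O8-C9 bond order of 1.52. C1-C9 has covered 37% of the way to its product bond order, and C5-O8 has covered 72% of the way to its product bond order. The two breaking bonds have made 55% of their change in bond order on average, with a synchronicity of 0.68 at the transition state. The blind forecast that the transition state would be central holds: the saddle point is central. The path runs in one stage, and along the path C1-C9 lags behind C5-O8.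

That leaves the energy of the step. What follows is electronic energy at ωB97M-V/def2-TZVP on geometries from B3LYP-D3(BJ)/def2-SVP in the gas phase, with each barrier counted from the reactant at its lowest located minimum, wherever nothing else is named. Between the two sides of the drawing the calculation has a reaction energy of -0.8 kcal/mol between the separate, relaxed molecules of the two sides, in electronic energy at ωB97M-V/def2-TZVP//B3LYP-D3(BJ)/def2-SVP in the gas phase. How high is the pass between them? Level after level on the same structures (the saddle point and the minima on both sides, from B3LYP-D3(BJ)/def2-SVP), the barrier in electronic energy above the reactant at its lowest located minimum in the gas phase reads 31.6 kcal/mol at B3LYP-D3(BJ)/def2-SVP, 28.9 kcal/mol at B3LYP-D3(BJ)/def2-TZVP, 38.3 kcal/mol at M06-2X/6-311+G(d,p), 35.6 kcal/mol at ωB97X-D/6-311+G(d,p) and 38.3 kcal/mol at ωB97M-V/def2-TZVP. The blind forecast of 33.0 kcal/mol for the barrier in electronic energy above the reactant at its lowest located minimum at ωB97M-V/def2-TZVP//B3LYP-D3(BJ)/def2-SVP in the gas phase turned out 5.3 kcal/mol too low.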